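What the forecaster saw first was a nitrogen-nitrogen single bond and a carbon-carbon double bond: `C/[CH:1]=[CH:8]\C.[H]/N=[N:6]\[NH:2]C>>[H]/N=[N:6]\[CH:8](C)[CH:1](C)[NH:2]C`. Partner A is `C/[CH:1]=[CH:8]\C`, which bears C1 and C8, and partner B is `[H]/N=[N:6]\[NH:2]C`, which bears N2 and N6. I read off the changes. N2-C1 forms. N6-C8 forms. N2-N6 breaks. C8-C1 drops to a single bond. N2 carries a hydrogen and a methyl group. N6 is doubly bonded to a nitrogen that bears hydrogen.

Now the forecaster's thinking, step by step. The forecaster pictured a four-center addition of the one bond across the other. The forecaster reasoned that a cyclic array of four atoms should be orbitally disfavored. It argued that the weak N2-N6 bond should keep the cost from being prohibitive, and that the strong carbon-nitrogen bonds should do the same. It thought the two methyl groups would help by raising the energy of the pi orbital. The forecaster concluded that the barrier should land between these opposing pulls.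

Next, the two forming bonds. The forecaster reasoned that N2 would be the more nucleophilic end, and that N2-C1 should be the more developed bond at the saddle point. It reasoned that N6 would bond to C8 more reluctantly, so that N6-C8 should stay noticeably longer.

Last, the position of the saddle point. It argued that bond making at both ends would be partial. It thought that N2-N6 would be largely stretched by then. The forecaster concluded that the transition state should sit roughly midway between reactants and product.

I have those expectations fixed. Now I go to the calculation, one item at a time.

The saddle point is real, with a single imaginary frequency of 758i cm-1. Along the path the bonds change in one stage. I take the bond to C1 now, starting from the product side. There I find an N2-C1 distance of 1.46 Å at the product end of the path. The optimised saddle point has an N2-C1 distance of 1.89 Å at the transition state. The forecast of 2.05 Å for N2-C1 came out 0.16 Å too long.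

The same two steps for the other new bond. The path ends with an N6-C8 distance of 1.47 Å at the product end of the path. The saddle point has an N6-C8 distance of 2.14 Å at the transition state. The forecast of 2.25 Å for N6-C8 came out 0.11 Å too long, which counts as a hit.

Then the bond that breaks. The path opens with an N2-N6 distance of 1.34 Å at the reactant end of the path. The saddle point has an N2-N6 distance of 1.83 Å at the transition state.

How far have the bonds come? I fix the yardstick here: the bond orders are of Wiberg's kind, in the IAO basis and the charges are IAO charges, at B3LYP-D3(BJ)/def2-SVP. The calculation finds an N2-C1 bond order of 0.49 at the transition state and an N6-C8 bond order of 0.36. Beside them stand an N2-N6 bond order of 0.62 and a C8-C1 bond order of 1.31. On average the three forming and breaking bonds stand at 45% of their change in bond order. I also note a synchronicity of 0.91 at the transition state. The blind forecast that the transition state would be central holds: the transition state is central.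

That closes the geometry. I move to the cost, and I fix the convention. Unless something else is named, an energy here is an electronic energy at ωB97M-V/def2-TZVP on geometries from B3LYP-D3(BJ)/def2-SVP in the gas phase, and a barrier is counted from the separated molecules. Distortion is my starting point. Partner A needs 13.2 kcal/mol of electronic energy to distort partner A into its transition-state shape at B3LYP-D3(BJ)/def2-SVP in the gas phase. Partner B needs 36.0 kcal/mol of electronic energy to distort partner B into its transition-state shape at B3LYP-D3(BJ)/def2-SVP in the gas phase. Next comes an electronic interaction energy of 8.9 kcal/mol between the two distorted partners at the transition state at B3LYP-D3(BJ)/def2-SVP in the gas phase.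

Two barriers remain, and I take them in turn. The geometry's own method gives a barrier in electronic energy above the separated molecules at B3LYP-D3(BJ)/def2-SVP in the gas phase that comes to 58.0 kcal/mol. The one I came for is a barrier in electronic energy above the separated molecules at ωB97M-V/def2-TZVP//B3LYP-D3(BJ)/def2-SVP in the gas phase that comes to 68.8 kcal/mol. The blind forecast of 43.0 kcal/mol for the barrier in electronic energy above the separated molecules at ωB97M-V/def2-TZVP//B3LYP-D3(BJ)/def2-SVP in the gas phase came out 25.8 kcal/mol too low.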